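`C/[N+:6]([O-:9])=[CH:1]/C#N.CC/[CH:7]=[N:5]/C`

Let me start with the ring. Five atoms carry the change: C1, N6, O9, N5 and C7. Here is the step as drawn: `C/[N+:6]([O-:9])=[CH:1]/C#N.CC/[CH:7]=[N:5]/C>>CC[C@H:7]1[C@@H:1](C#N)[N:6](C)[O:9][N:5]1C`. I read the left side. C1 is double-bonded to N6. N6 carries a methyl group and a formal plus charge. O9 sits on N6 with a formal minus charge. C1 holds a hydrogen and the cyano group. In the partner, C7 is double-bonded to N5. C7 holds the ethyl group and a hydrogen, and N5 holds a methyl group.

Now the right side. C7 is joined to C1 and O9 is joined to N5, so a ring closes. It has two carbons, two nitrogens and one oxygen. O9 now stands between N5 and N6. Two bonds form: C1-C7 and O9-N5. C1-N6 drops to a single bond. C7-N5 drops to a single bond. The formal charges on N6 and O9 are gone. Every group stays where it was: the methyl groups on N5 and N6, the ethyl group on C7, the cyano group on C1. C1 and C7 are drawn as stereocentres in the ring. I commit to that reading of the bonds.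

The step drawn here, read from left to right, is a 1,3-dipolar cycloaddition of a nitrone to an imine. This way round is one of two ways in which these two partners could add; calculation alone does not settle which way such partners take in an experiment.

At the transition state the reacting atoms form this ring of five, and its shape is exo. The path runs in one stage. I fix my terms now. The setting, unless another is named: electronic energy, B3LYP-D3(BJ)/def2-SVP, the gas phase, with a barrier measured from the complex of the two partners. Also, by bond order is meant the Wiberg bond order in the IAO basis, by charge the IAO charge.

Where does the transition state lie? The transition state lies at 55% of the stretch of the path in which the bonds change. Now C1-C7 and O9-N5: the point at 55% of the stretch of the path in which the bonds change has an electronic energy at B3LYP-D3(BJ)/def2-SVP in the gas phase of 36.4 kcal/mol above the complex of the two partners, with 1.94 Å for C1-C7 (bond order 0.54), 2.10 Å for O9-N5 (0.37).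

How far have the two forming bonds come at that point? At the transition state the two forming bonds stand, on average, at 49% of their change in bond order; under 40% counts as early and over 60% as late, so it is central; the per cent of the stretch measures something else, the place on the way.

How high is the climb? The calculation finds a barrier that comes to 36.4 kcal/mol in electronic energy above the complex of the two partners at B3LYP-D3(BJ)/def2-SVP in the gas phase. Beside it stands a barrier that comes to 38.4 kcal/mol in electronic energy above the complex of the two partners at ωB97M-V/def2-TZVP//B3LYP-D3(BJ)/def2-SVP in the gas phase.

I stay with C1-C7 and O9-N5: the point at 100% of the stretch of the path in which the bonds change has an electronic energy at B3LYP-D3(BJ)/def2-SVP in the gas phase of 22.2 kcal/mol above the complex of the two partners, with 1.58 Å for C1-C7 (bond order 0.92), 1.58 Å for O9-N5 (0.84).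

The point at 100% of that stretch is not the path's end: its energy stands 3.3 kcal/mol above the minimum at the product end of the path. The calculation gives a reaction energy that comes to 18.9 kcal/mol in electronic energy between the minima at the two ends of the path at B3LYP-D3(BJ)/def2-SVP in the gas phase. With the geometries unchanged, a better level, ωB97M-V/def2-TZVP, gives this step a reaction energy of +10.3 kcal/mol.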